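Groups at the reacting atoms come first, as drawn in `COC(OC)[C:8]#[C:9][CH2:6][O:3][S:4]c1ccccc1>>COC(OC)[C:8](=[C:9]=[CH2:6])[S@@:4](c1ccccc1)=[O:3]`: a phenyl ring sits on S4, and a carbon bearing one hydrogen and two methoxy groups sits on C8. As drawn, from left to right, this step is a [2,3]-sigmatropic rearrangement of a propargylic sulfenate to an allenyl sulfoxide.

Left side, `COC([C:8]#[C:9][CH2:6][O:3][S:4]c1ccccc1)OC`: a sulfenate ester. S4 has two neighbours there, the phenyl ring and O3. O3 links S4 to C6, and C6 carries two hydrogens and is joined to C9 of the alkyne. C8 is the other alkyne carbon, and the acetal carbon is its substituent.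

Right side, `[CH2:6]=[C:9]=[C:8](C(OC)OC)[S@:4](=[O:3])c1ccccc1`: an allenyl sulfoxide, an isomer of the left side, with no atom lost or gained. C6 is a terminal methylene carbon, C9 is the middle carbon of the allene and bears no substituent, and C8 is the allene carbon bearing both the acetal carbon and S4. S4 has three neighbours here, the phenyl ring, C8 and O3, and it is drawn with a defined configuration.

Bond changes, noted one by one. New on the product side is C8-S4, a bond between sulfur and an alkyne carbon. Gone is C6-O3, the carbon-oxygen bond of the sulfenate. C9-C6 rises to a double bond. O3-S4 rises to a double bond. The triple bond C8-C9 is drawn as a double bond on the product side. The atoms C8, C9, C6, O3 and S4 make up the ring of five atoms at the transition state.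

Only the level of the energy changes: the geometries are those of B3LYP-D3(BJ)/def2-SVP; a reaction energy is the difference between the reactant and the product, each at its lowest located minimum; electronic energies in the gas phase are used throughout. From B3LYP-D3(BJ)/def2-SVP to B3LYP-D3(BJ)/def2-TZVP this step's reaction energy goes from 5.5 kcal/mol to -6.0 kcal/mol; that is a shift of -11.5 kcal/mol; so the reaction energy changes sign with the level. Among the 89 steps counted for this class, the same change of level shifts the reaction energy by -11.8 kcal/mol in the median, by -12.8 kcal/mol to -11.3 kcal/mol in eight of ten; this step, one of those counted, lies inside that span. For a further step in this class, the class's rule gives its reaction energy at B3LYP-D3(BJ)/def2-TZVP as the one at B3LYP-D3(BJ)/def2-SVP less 11.8 kcal/mol, with a margin of 1.0 kcal/mol (how far the span above reaches from its median); the margin is on the shift between the two levels alone, not on how accurate either level is. Applied to this step, the rule turns 5.5 kcal/mol into -6.3 kcal/mol (less 11.8 kcal/mol); at B3LYP-D3(BJ)/def2-TZVP the calculation gives -6.0 kcal/mol, 0.3 kcal/mol away, inside the margin.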